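`N#C[C:5]#[N+:2][O-:3].C[C:7](C)=[CH:8]C=O>>C[C:7]1(C)[C:5](C#N)=[N:2][O:3][C@H:8]1C=O`

`N#C[C:5]#[N+:2][O-:3].C[C:7](C)=[CH:8]Cl>>C[C:7]1(C)[C:5](C#N)=[N:2][O:3][C@@H:8]1Cl`

The pair shown is made of two reactions of a single class: from left to right as drawn, a 1,3-dipolar cycloaddition of a nitrile oxide to an alkene each time.

The formyl member and the chloro member start from the same nitrile oxide: a cyano group on C5, C5 triply bonded to N2, and N2, with a formal plus charge, bonded to O3, with a formal minus charge. Each left-hand side also holds an alkene with two methyl groups on C7 and a double bond C7-C8. Each right-hand side is one molecule, with a ring of five atoms running C5, N2, O3, C8, C7 and back to C5. For both members the right-hand side has two new bonds: C5-C7 forms and O3-C8 forms. No bond is gone outright. C7-C8 drops to a single bond, C5-N2 is drawn double on the right-hand side, and the formal charges on N2 and O3 are gone. The one group that changes is the one on C8: a formyl group in the formyl member, a chlorine atom in the chloro member. On both sides of each reaction it sits directly on C8, an atom whose bonds change, and on the right-hand side that puts it on the ring carbon bonded to O3.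

Lower means more negative or less positive, and a lower member is named only where the two differ by more than 1.0 kcal/mol; either member's reaction energy is a difference between the separate, relaxed molecules of the two sides: right-hand side less left-hand side; only the level changes; the reaction energies stay electronic and in the gas phase; at neither level is a structure relaxed again: reactants and products stand as optimised at B3LYP-D3(BJ)/def2-SVP.

For the reaction energy at B3LYP-D3(BJ)/def2-SVP the calculation returns -34.4 kcal/mol for the formyl member and -41.0 kcal/mol for the chloro member; the difference comes to 6.6 kcal/mol, and the lower value belongs to the chloro member.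

At B3LYP-D3(BJ)/def2-TZVP the formyl member shows a reaction energy of -32.3 kcal/mol, the chloro member one of -37.9 kcal/mol, so that the chloro member lies 5.6 kcal/mol lower.

The difference, the chloro member's reaction energy less the formyl member's, is itself a reaction energy: that of a formal exchange, the chloro member's reaction run forwards and the formyl member's run backwards.

Between B3LYP-D3(BJ)/def2-SVP and B3LYP-D3(BJ)/def2-TZVP the shifts in reaction energy are +2.1 kcal/mol for the formyl member, +3.1 kcal/mol for the chloro member; the difference reads -6.6 kcal/mol at B3LYP-D3(BJ)/def2-SVP and -5.6 kcal/mol at B3LYP-D3(BJ)/def2-TZVP and so changes by 1.0 kcal/mol.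

In this class, where 865 pairs of 961 reactions are counted, by size, reaction energies shift by 4.4 kcal/mol in the median and differences change by 0.5 kcal/mol; eight in ten differences change by no more than 0.9 kcal/mol; for the 624 pairs that can be ranked at B3LYP-D3(BJ)/def2-SVP, the ranking at B3LYP-D3(BJ)/def2-TZVP is the same in 541, reversed in none and too close to call in 83; this pair was itself counted.

In the case of one more pair from this class, take the difference at B3LYP-D3(BJ)/def2-TZVP to be its value at B3LYP-D3(BJ)/def2-SVP: within 0.9 kcal/mol of that value eight times out of ten; the lower member stays the lower in 541 of 624 pairs that can be ranked; one reaction energy alone shifts by 4.4 kcal/mol in the median, at least double the 0.5 kcal/mol of a difference; the accuracy of either level is not what these counts test.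

This pair's own difference changes by 1.0 kcal/mol between the two settings, outside the rule's 0.9 kcal/mol; the chloro member stays the lower member, at B3LYP-D3(BJ)/def2-SVP and at B3LYP-D3(BJ)/def2-TZVP.

How often such an estimate holds was counted on some computed cases of the class; for further cases it may hold less often.

B3LYP-D3(BJ)/def2-TZVP puts the reaction energies too high: on the same geometries ωB97M-V/def2-TZVP gives -47.7 kcal/mol for the formyl member and -52.0 kcal/mol for the chloro member.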